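Take the step as drawn and look at which groups sit on the reacting atoms: `C=CC[N:3]=[N+:9]=[N-:4].Fc1cccc([C:5]#[CH:7])c1>>C=CC[n:3]1[n:9][n:4][c:5](-c2cccc(F)c2)[cH:7]1`. The step drawn here, read from left to right, is a 1,3-dipolar cycloaddition of an azide to an alkyne.

On the left you have the azide, `C=CC[N:3]=[N+:9]=[N-:4]`. What does N3 carry? An allyl group, attached through its methylene carbon. N9 is the central nitrogen, with a formal positive charge, and N4 is the terminal nitrogen, with a formal negative charge.

And the second molecule? It is the alkyne `Fc1cccc([C:5]#[CH:7])c1`. C5 carries a benzene ring with fluorine meta to the alkyne, and C7 carries hydrogen.

What stands on the right? You now have one molecule, the triazole `C=CC[n:3]1[n:9][n:4][c:5](-c2cccc(F)c2)[cH:7]1`, drawn with formal charges on none of its atoms.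

Which bonds are new? Two bonds form. N3-C7 joins the nitrogen with the allyl group to the alkyne carbon with the hydrogen, and N4-C5 joins the terminal nitrogen to the alkyne carbon with the benzene ring. These new bonds close a five-membered ring of N3, N9, N4, C5 and C7.

Which bonds are gone? Search the drawing and you find no pair of bonded atoms torn apart. What you find instead are altered bonds: C7-C5, a triple bond in the alkyne, is a ring bond in the product, and N3-N9 and N9-N4, drawn double in the azide, are ring bonds as well.

The class is one in which two molecules become one; geometries, harmonic frequencies and energies are all computed at B3LYP-D3(BJ)/def2-SVP in the gas phase; both reaction energies are taken between the separate, relaxed molecules of the two sides, the reactant side's energy being taken off the product side's; each species counts as an ideal gas at 1 atm, 298.15 K. The electronic reaction energy of this step, -76.4 kcal/mol, becomes -58.3 kcal/mol in free energy: the correction amounts to +18.1 kcal/mol. By itself the entropy term is +14.5 kcal/mol: of two molecules' translation and rotation only one molecule's is left in the product; beside the entropy term stands +3.6 kcal/mol of zero-point energy and thermal enthalpy. Taking every class together, over 22,021 computed steps in which two molecules become one, none larger than 28 non-hydrogen atoms, the corrections have their median at +18.1 kcal/mol; +16.1 kcal/mol to +19.7 kcal/mol holds four in five; a step of an unknown class can go by this: add 18.1 kcal/mol to its electronic reaction energy, give or take 2.0 kcal/mol. That margin comes from the classes counted, most of them cycloadditions, and does not hold for every class: many steps that join two molecules add only about 15 kcal/mol. Among 427 counted steps of this class the median correction is +18.3 kcal/mol; +16.9 kcal/mol to +19.8 kcal/mol holds four in five; this step lies inside that range. With the class known, add 18.3 kcal/mol to a further step's electronic reaction energy to get the one in free energy, with a margin of 1.5 kcal/mol, as far as that range reaches from the median; such a margin covers the correction alone and says nothing of how accurate either reaction energy is. On this step the rule by the count of molecules gives -58.3 kcal/mol, which is the computed value to the tenth. The class's rule, worked likewise: -76.4 kcal/mol plus 18.3 kcal/mol gives -58.1 kcal/mol, 0.2 kcal/mol from the computed -58.3 kcal/mol, inside the class's margin of 1.5 kcal/mol; here the coarser rule comes nearer.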